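The two reactants are four-membered rings with one oxygen atom, and they differ in a single group. One is `CC1(C)OC=C1C(=O)C(F)(F)F`, with a trifluoroacetyl group, and the other is `CC1(C)OC=C1O[Si](C)(C)C`, with a trimethylsiloxy group. The labelled reactions are `C[C:5]1(C)[O:7][CH:1]=[C:4]1C(=O)C(F)(F)F>>C[C:5](C)=[C:4](C(=O)C(F)(F)F)[CH:1]=[O:7]` for the trifluoroacetyl member and `C[Si](C)(C)O[C:4]1=[CH:1][O:7][C:5]1(C)C>>C[Si](C)(C)O[C:4](=[C:5](C)C)[CH:1]=[O:7]` for the trimethylsiloxy member. In both, O7 is bonded to C1 and to C5, C5 bears two methyl groups, C1 bears one hydrogen, and C1 and C4 share the ring double bond. The varied group stands on C4: the trifluoroacetyl group is attached through its carbonyl carbon, the trimethylsiloxy group through its oxygen.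

The bond that breaks as drawn is O7-C5. C4 keeps its three neighbours as drawn, and it is bonded to C5, the carbon end of that bond. The varied group therefore sits on an atom next to one that loses a bond, and it stays on C4 in the open-chain product. In that product, C4-C5 has risen to a double bond, O7-C1 has risen to a double bond, and C1-C4 has dropped to a single bond.

Three questions are open. What does exchanging the group on C4 do to the barrier? What does the breaking bond look like at each transition state? Where does each step end?

For the energies that bear on these questions, the level is ωB97M-V/def2-TZVP//B3LYP-D3(BJ)/def2-SVP in the gas phase and the energies are given in electronic energy, unless something else is named; a barrier is counted from the reactant at its lowest located minimum. In the calculation, going from the trifluoroacetyl member to the trimethylsiloxy member raises the barrier in electronic energy above the reactant at its lowest located minimum at ωB97M-V/def2-TZVP//B3LYP-D3(BJ)/def2-SVP in the gas phase by 8.4 kcal/mol, from 22.4 kcal/mol to 30.8 kcal/mol. A second pair of barriers comes from the method used for the geometries: the barrier in electronic energy above the reactant at its lowest located minimum at B3LYP-D3(BJ)/def2-SVP in the gas phase for the trimethylsiloxy member, 26.6 kcal/mol, is higher than that for the trifluoroacetyl member, 18.9 kcal/mol.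

The bond to inspect at each transition state is O7-C5, whose carbon end is joined to the substituted C4. In the computed saddle points, O7-C5 at the transition state of the trifluoroacetyl member, 2.14 Å, is longer than that bond at the transition state of the trimethylsiloxy member, 2.06 Å. A distance is one measure of this bond, and its bond order is another. For that second measure, bond orders are Wiberg bond orders in the IAO basis, at B3LYP-D3(BJ)/def2-SVP. On this scale, the share of its change in bond order that O7-C5 has made at the transition state of the trimethylsiloxy member, 52%, is smaller than that at the transition state of the trifluoroacetyl member, 64%. Placed along the path, the transition state of the trifluoroacetyl member is late, and the transition state of the trimethylsiloxy member is central.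

At the end of the path stand the two open-chain products, and the reaction energy in electronic energy between the reactant and the product, each at its lowest located minimum at ωB97M-V/def2-TZVP//B3LYP-D3(BJ)/def2-SVP in the gas phase for the trimethylsiloxy member, -25.3 kcal/mol, is lower than that for the trifluoroacetyl member, -10.4 kcal/mol.

Does the O7-C5 distance at the transition state go along with the barrier in this pair?

In this pair the lower barrier in electronic energy above the reactant at its lowest located minimum at ωB97M-V/def2-TZVP//B3LYP-D3(BJ)/def2-SVP in the gas phase goes with the longer O7-C5 distance at the transition state.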